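`c1c[n:5][cH:4]cn1>>C1=C[NH:5][C+:4]=C[N-]1` is the first reaction and `O=[C:3]([C:8]#[N:2])[CH2:13][C:7]#[CH:10]>>O=[C:3]=[C:8]=[N:2][C:7]1=[CH:10][CH2:13]1` is the second reaction. Which of the two has the higher barrier, the hydrogen shift from carbon to nitrogen in pyrazine or the rearrangement of the open-chain acyl cyanide into a cyclopropene, in electronic energy and then in free energy?

Notes on the first reaction, read straight off the drawing. The reactant `c1c[n:5][cH:4]cn1` is pyrazine: a six-membered ring with two nitrogens, separated by two carbons on either side, and four carbons, each carrying one hydrogen. That makes four carbon-hydrogen bonds and no nitrogen-hydrogen bond at the start. The named atoms are neighbours: C4 is a ring carbon, N5 is the nitrogen bonded to it, and H4 is the hydrogen on C4. Two bonds change. C4-H4 breaks. N5-H4 forms. The hydrogen moves over by one ring position, from a carbon to the nitrogen next door.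

The product `C1=C[NH:5][C+:4]=C[N-]1` still has the six-membered ring, with the same six atoms in the same sequence. N5 now carries the former H4. C4 has no hydrogen, has two ring neighbours and nothing else, and is drawn with a formal positive charge. The other nitrogen, the unlabelled one, is drawn with a formal negative charge. The ring bonds are written as localised double and single bonds: one double bond from C4 to its carbon neighbour, one between the two remaining carbons. New at the end: a nitrogen-hydrogen bond, a bare carbon, and a pair of formal charges. Three carbon-hydrogen bonds remain untouched.

On to the second reaction. The reactant `O=[C:3]([C:8]#[N:2])[CH2:13][C:7]#[CH:10]` is an open chain with no ring. Its centre is the carbonyl carbon C3, double-bonded to oxygen. On one side C3 carries a cyano group, C8 triple-bonded to N2. On the other side C3 carries a propargyl group: the methylene carbon C13, then the alkyne carbon C7, then the terminal alkyne carbon C10 with its one hydrogen. Bonds to hydrogen: two on C13, one on C10, three in the whole molecule.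

Two bonds form and one breaks. C3-C13 breaks, which takes the methylene off the carbonyl carbon. C13-C10 forms, which ties the methylene to the terminal carbon of the alkyne. C7-N2 forms, which hangs the cyano nitrogen on the inner alkyne carbon. C3-C8 rises to a double bond. C8-N2 is drawn triple in the reactant and double in the product. C7-C10 is likewise drawn triple in the reactant and double in the product.

The product `O=[C:3]=[C:8]=[N:2][C:7]1=[CH:10][CH2:13]1` has a three-membered ring made of C7, C10 and C13, a cyclopropene with its double bond between C7 and C10. Attached to C7 through N2 is a run of cumulated double bonds: N2 to C8, C8 to C3, C3 to oxygen. C13 keeps its two hydrogens and C10 keeps its one; no hydrogen changes its partner. At the saddle point the reacting atoms C3, C8, N2, C7, C10 and C13 form a ring of six atoms.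

Alike: each reaction is an isomerisation, one molecule rearranging into one molecule with the same atoms. Each reactant has multiple bonds between carbon and nitrogen. Not alike: the pyrazine ring is there from start to end, whereas the acyl cyanide starts as a chain and ends with a new three-membered ring. The pyrazine product is drawn with formal charges, the cyclopropene product with none. Pyrazine has no oxygen; the acyl cyanide has a carbonyl group. In the pyrazine shift one bond forms and one breaks; in the rearrangement two form and one breaks, and three others change their drawn multiplicity.

Sorted by the atoms involved, in the first reaction a hydrogen is among the atoms whose bonds form or break, in the second reaction none is; both start from one molecule and end as one.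

Each barrier is counted from the minimum at the reactant end of the path; all stand at ωB97M-V/def2-TZVP on geometries from B3LYP-D3(BJ)/def2-SVP in the gas phase. Zero-point and thermal terms come from a frequency calculation at B3LYP-D3(BJ)/def2-SVP, at 298.15 K. The first reaction's barrier in kcal/mol: electronic energy 90.0; with zero-point energy 85.6; enthalpy 85.9; free energy (harmonic, 1 atm) 84.6; free energy (low modes after Grimme, 1 M) 84.6. The barrier of the second reaction, kind by kind, in kcal/mol: 87.0 (electronic energy), 84.8 (with zero-point energy), 84.2 (enthalpy), 86.1 (free energy, harmonic, 1 atm), 85.6 (free energy, low modes after Grimme, 1 M). From 1 atm to 1 M neither free-energy barrier moves: in each reaction one species becomes one saddle point. What is left of the last step once the standard state is set aside, 0.0 in the first reaction and -0.5 kcal/mol in the second, is the low modes' treatment after Grimme.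

For the pyrazine hydrogen shift against the acyl cyanide rearrangement, the first reaction's barrier is the higher by 3.0 kcal/mol in electronic energy; in free energy (low modes after Grimme, 1 M) no more than 1.0 kcal/mol lies between the two. Set the pyrazine shift among its relatives: the first reaction's zero-point step, -4.4 kcal/mol, lies between the first and the last tenth of the 624 reactions from one molecule, where a hydrogen goes from carbon to nitrogen: median -3.9, first and last tenth -4.9 and -3.1 kcal/mol. The chain-to-cyclopropene rearrangement has relatives of its own: the second reaction's zero-point step, -2.2 kcal/mol, lies between the first and the last tenth of the 117 reactions from one molecule with no hydrogen among the atoms whose bonds form or break, whose changing bonds close a ring of six: median -2.2, first and last tenth -3.9 and -0.5 kcal/mol. Pyrazine next to the acyl cyanide once again: adding zero-point energy moves the first reaction's barrier by -4.4 and the second reaction's by -2.2 kcal/mol: the first reaction's step is the lower by 2.2 kcal/mol. Counting bonds to hydrogen off the drawings gives four in pyrazine and three in the acyl cyanide; above 2,500 cm-1 the first reaction has four modes in the reactant and three at the saddle point, the second three and three; in both the first count equals the number of bonds to hydrogen atoms. C4-H4 is the bond to hydrogen that breaks, and of the two zero-point steps the modes above 2,500 cm-1 give -4.5 in the first reaction and +0.2 kcal/mol in the second, 4.7 kcal/mol apart, the lower in the first reaction; all other modes together give +0.1 in the first and -2.4 kcal/mol in the second. Across pairs built like ours, one with a hydrogen on the move and one with every hydrogen staying put, the zero-point step is the lower where a hydrogen is among the atoms whose bonds form or break, as in 79 of 100 pairs of this kind. The modes above 2,500 cm-1 are the stretches of the bonds to hydrogen; in the first reaction the hydrogen whose bond breaks has no such stretch at the saddle point, and that stretch's zero-point energy comes off the barrier.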